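I start from the drawing: `CC(=O)O/[CH:1]=[CH:2]/[CH2:5][O:6][C:3](C(F)(F)F)=[NH:9]>>CC(=O)O[C@H:1]([CH:2]=[CH2:5])[NH:9][C:3](C(F)(F)F)=[O:6]`. The forecaster pictured a single concerted shift through a cyclic transition state of N9, C3, O6, C5, C2 and C1. As drawn, from left to right, this step is a [3,3]-sigmatropic rearrangement of an allylic imidate to an amide (the Overman type).

Now I read the atoms myself. C3 carries the trifluoromethyl group. C3 is double-bonded to N9 and single-bonded to O6. O6 is joined to C5, a methylene carbon. C5 is joined to C2. C2 is double-bonded to C1, and C1 carries the acetoxy group through its oxygen. In the product, N9 is bonded to C1, and C2 and C5 form the vinyl end. So N9-C1 forms and O6-C5 breaks. C3-O6 rises to a double bond, and N9-C3 drops to a single bond. C5-C2 rises to a double bond, and C2-C1 drops to a single bond. I take that as settled and move on.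

Next comes the forecaster's reasoning, one step at a time. The forecaster reasoned that the trifluoromethyl group would make N9 a weaker nucleophile. It reasoned that the same group would make the developing carbonyl at O6 a better leaving partner. The forecaster concluded that the transition state should be polarized and somewhat dissociative. It expected O6-C5 to be ahead in breaking. It expected N9-C1 to be still long at that point. The forecaster argued that the acetoxy group on C1 would donate through its oxygen lone pair. It thought that positive character on the allyl part would find help at C1 as O6-C5 loosened. The forecaster inferred that this should lower the barrier against an unsubstituted allyl imidate. The forecaster judged that neither bond would be close to complete at the saddle point. It concluded that the transition state should be called central. From these lines the forecaster inferred a barrier and a distance for each of the two bonds.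

Now the calculation. I check the saddle point itself, and it carries a single imaginary frequency of 382i cm-1.

I take the breaking bond. The path opens with O6-C5 at 1.45 Å at the reactant end of the path. The optimised structure then has O6-C5 at 2.02 Å at the transition state. The forecast of 2.00 Å for O6-C5 came out 0.02 Å too short, which counts as a hit.

The forming bond is my next question. The path closes with N9-C1 at 1.45 Å at the product end of the path. The computed saddle geometry has N9-C1 at 2.21 Å at the transition state. The forecast of 2.30 Å for N9-C1 came out 0.09 Å too long, which counts as a hit.

How far have the bonds come? I fix the terms: by bond order is meant the Wiberg bond order in the IAO basis, by charge the IAO charge, at B3LYP-D3(BJ)/def2-SVP. The two bonds that carry the step show a bond order of 0.28 for N9-C1 at the transition state and a bond order of 0.34 for O6-C5. Around C3 I read a bond order of 1.40 for C3-O6 and a bond order of 1.55 for N9-C3. Along C5, C2 and C1 I read a bond order of 1.47 for C5-C2 and a bond order of 1.42 for C2-C1. N9-C1 has made 28% of its change in bond order, and O6-C5 has made 62% of its change in bond order. The two forming and breaking bonds have made 45% of their change in bond order on average. As for where the saddle point lies on the path, the blind forecast that the transition state would be central holds: this is a central transition state.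

Now the energies. Here the level is ωB97M-V/def2-TZVP//B3LYP-D3(BJ)/def2-SVP in the gas phase, energies are told in electronic energy with zero-point energy and a barrier is measured from the minimum at the reactant end of the path, save where something else is named. I begin with the two ends, and next comes a reaction energy of -17.2 kcal/mol between the minima at the two ends of the path, in electronic energy with zero-point energy at ωB97M-V/def2-TZVP//B3LYP-D3(BJ)/def2-SVP in the gas phase. How high is the climb? One set of structures, the saddle point and the minima on both sides as optimised at B3LYP-D3(BJ)/def2-SVP, gives a barrier in electronic energy with zero-point energy above the minimum at the reactant end of the path in the gas phase of 26.9 kcal/mol at B3LYP-D3(BJ)/def2-SVP, 25.9 kcal/mol at B3LYP-D3(BJ)/6-31G(d), 29.6 kcal/mol at PBE0-D3(BJ)/def2-TZVP, 32.4 kcal/mol at ωB97X-D/def2-TZVP and 31.5 kcal/mol at ωB97M-V/def2-TZVP. The blind forecast of 27.0 kcal/mol for the barrier in electronic energy with zero-point energy above the minimum at the reactant end of the path at ωB97M-V/def2-TZVP//B3LYP-D3(BJ)/def2-SVP in the gas phase came out 4.5 kcal/mol too low.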